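Five atoms make up the ring in which the bonds change, and they come from two molecules. Three of them belong to `Br[C:6]#[N+:1][O-:9]`, where C6 carries the bromine and is joined to N1, and N1 is joined to O9, with a formal positive charge on N1 and a formal negative charge on O9. The other two belong to `C[C:4](C)=[CH:2]c1ccncc1`, where C4 carries two methyl groups and is double-bonded to C2, and C2 carries one hydrogen and a pyridine ring, attached at the position opposite the ring nitrogen. The three-atom unit has C6 and O9 as its ends, the double bond has C4 and C2 as its ends, and there are two ways of pairing them.

The path called methyl-bearing carbon at carbon pairs C6 with C4 and O9 with C2: `Br[C:6]#[N+:1][O-:9].C[C:4](C)=[CH:2]c1ccncc1>>C[C:4]1(C)[C:6](Br)=[N:1][O:9][C@H:2]1c1ccncc1`. C6-C4 and O9-C2 form, and the product is `C[C:4]1(C)[C:6](Br)=[N:1][O:9][C@H:2]1c1ccncc1`, a five-membered ring. Walking round that ring from C4 gives C6, N1, O9, C2 and back to C4. The path called methyl-bearing carbon at oxygen pairs the ends the other way: `Br[C:6]#[N+:1][O-:9].C[C:4](C)=[CH:2]c1ccncc1>>C[C:4]1(C)[O:9][N:1]=[C:6](Br)[C@@H:2]1c1ccncc1`. Here C6-C2 and O9-C4 form, and the product is `C[C:4]1(C)[O:9][N:1]=[C:6](Br)[C@@H:2]1c1ccncc1`, again a five-membered ring. Walking round this one from C4 gives O9, N1, C6, C2 and back to C4.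

The two paths share much of what is drawn. Two bonds form on each, and none is drawn as broken. On each, C4-C2 drops to a single bond. C6-N1 is drawn triple in the reactant and double in either product. The bromine stays on C6, the methyl groups stay on C4 and the pyridine ring stays on C2. The difference lies in the neighbours: C2 is bonded to oxygen in one product and to carbon in the other, and C4 the reverse. Three things are open. How far have the new bonds come at each transition state? How high is each barrier? And how do the two reaction energies compare?

The new bonds are the place to begin, and the bond orders are of Wiberg's kind, in the IAO basis, at B3LYP-D3(BJ)/def2-SVP. Where do the two new bonds stand when the pairing of C6 with C4 reaches its saddle point? C6-C4 has covered 27% of the way to its product bond order at the transition state of the methyl-bearing carbon at carbon path, and O9-C2 has covered 19% of the way to its product bond order. The other pairing puts the same question to C6-C2 and O9-C4. C6-C2 has covered 25% of the way to its product bond order at the transition state of the methyl-bearing carbon at oxygen path, and O9-C4 has covered 19% of the way to its product bond order. Where on each path does the saddle point lie? The transition state is early in both paths. Set side by side, the two paths are about the same in the mean share of their change in bond order that the two forming bonds have made and the synchronicity, all at the transition state.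

The contrast between the paths lies in the energies. What follows is electronic energy at ωB97M-V/def2-TZVP on geometries from B3LYP-D3(BJ)/def2-SVP in the gas phase, with each barrier counted from the separated molecules, wherever nothing else is named. Both paths start from the same two molecules, `[O-][N+]#CBr` and `CC(C)=Cc1ccncc1`. From the methyl-bearing carbon at oxygen path to the methyl-bearing carbon at carbon path the barrier in electronic energy above the separated molecules at ωB97M-V/def2-TZVP//B3LYP-D3(BJ)/def2-SVP in the gas phase goes up by 3.4 kcal/mol, from 9.4 kcal/mol to 12.8 kcal/mol. On these two barriers, the methyl-bearing carbon at oxygen path is favoured over the methyl-bearing carbon at carbon path, of the paths computed.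

The products stand at the other end of each path, and for them the reaction energy in electronic energy between the separate, relaxed molecules of the two sides at ωB97M-V/def2-TZVP//B3LYP-D3(BJ)/def2-SVP in the gas phase on the methyl-bearing carbon at oxygen path, -59.7 kcal/mol, is lower than that on the methyl-bearing carbon at carbon path, -57.5 kcal/mol. One question remains: how do the two barriers look on the energies of the geometry calculation itself? The barrier in electronic energy above the separated molecules at B3LYP-D3(BJ)/def2-SVP in the gas phase on the methyl-bearing carbon at oxygen path, 4.5 kcal/mol, is lower than that on the methyl-bearing carbon at carbon path, 7.0 kcal/mol.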